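`C[Si](C)(C)C[CH2:8][C:7](=O)[CH:1]=[N+:3]=[N-:2]`

You have three bonds to deal with here, C8-C1, C8-C7 and C1-N3, and they stand in this reaction: `C[Si](C)(C)C[CH2:8][C:7](=O)[CH:1]=[N+:3]=[N-:2]>>C[Si](C)(C)C[CH2:8][CH:1]=[C:7]=O.[N:3]#[N:2]`. The step drawn here, read from left to right, is a Wolff rearrangement. What do you have on the left? One molecule, a diazo ketone. Its carbonyl carbon C7 is bonded to the methylene carbon C8 on one side and to the diazo carbon C1 on the other. In the diazo group, C1 is double-bonded to N3, N3 carries the formal positive charge, and the end atom N2 carries the formal negative charge. What do you have on the right? Two molecules, a ketene and dinitrogen, and neither of them carries a formal charge. Which bond is new? C8-C1 forms, and it is the one bond that does. Which bonds are gone? C8-C7 breaks, and C1-N3 breaks as well. What happens between the atoms that stay bonded? C7-C1 rises to a double bond, which gives the ketene its chain of C1, C7 and oxygen. N3-N2 rises to a triple bond in the dinitrogen. And what sits at the reacting atoms? C1 bears one hydrogen, C8 is a methylene carbon, and the chain beyond C8 carries the trimethylsilyl group. The two reaction energies told here are taken between the separate, relaxed molecules of the two sides, as the product side's energy less the reactant side's; throughout this class one molecule becomes two; the geometries, the harmonic frequencies and the energies all come from one level, B3LYP-D3(BJ)/def2-SVP in the gas phase. The electronic reaction energy of this step, -20.8 kcal/mol, becomes -24.0 kcal/mol with zero-point energy: the correction amounts to -3.2 kcal/mol. Zero-point energy is what vibrations hold even at absolute zero; one molecule ends as two, so some vibrations have turned into free motion, and the product side holds less zero-point energy. For the 8,144 computed steps of whatever class in which one molecule becomes two, the largest with 24 non-hydrogen atoms, the median correction is -3.8 kcal/mol, four in five from -5.0 kcal/mol to -2.4 kcal/mol; so a step of no known class is estimated by its electronic reaction energy less 3.8 kcal/mol, with 1.4 kcal/mol as the margin. Within the class, over 110 counted steps, the correction has its median at -2.9 kcal/mol; -3.0 kcal/mol to -2.7 kcal/mol holds four of five; the step told here stands under that range. Knowing the class sharpens the estimate: take 2.9 kcal/mol off the electronic reaction energy of a further step to reach the one with zero-point energy, margin 0.2 kcal/mol, that range's farthest reach from its median; the two margins come from how far the corrections scatter; the error of the level itself is in neither. On this step, by the count of molecules alone, -20.8 kcal/mol less 3.8 kcal/mol gives -24.6 kcal/mol, 0.6 kcal/mol from the computed -24.0 kcal/mol: inside the count's margin of 1.4 kcal/mol. With the class's median instead, -20.8 kcal/mol less 2.9 kcal/mol makes -23.7 kcal/mol, 0.3 kcal/mol away from the computed -24.0 kcal/mol, outside the class's margin of 0.2 kcal/mol; on this step the class's rule is the closer of the two. On the same geometries the more reliable ωB97M-V/def2-TZVP gives this step an electronic reaction energy of -33.4 kcal/mol.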